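As drawn, the diazo compound `CC(=O)[C:4](C)=[N+:6]=[N-:1]` has a chain of three atoms, C4, N6 and N1, and both of its substituents stand on C4: a methyl group and an acetyl group. N1, at the other terminus of the chain, carries no group. The partner `[CH:7]#[C:2]Cl` is an alkyne with two different ends: C2 bears the chlorine and C7 bears a hydrogen. Either end of the chain can meet either end of the triple bond, and the drawings alone give two orientations.

One orientation, the substituted carbon at nitrogen path, is `CC(=O)[C:4](C)=[N+:6]=[N-:1].Cl[C:2]#[CH:7]>>CC(=O)[C@@:4]1(C)[N:6]=[N:1][C:2](Cl)=[CH:7]1`. Here C4-C7 forms and N1-C2 forms, and in the product `CC(=O)[C@:4]1(C)[CH:7]=[C:2](Cl)[N:1]=[N:6]1` the chlorine-bearing carbon stands next to N1. The other orientation, the substituted carbon at carbon path, is `CC(=O)[C:4](C)=[N+:6]=[N-:1].Cl[C:2]#[CH:7]>>CC(=O)[C@:4]1(C)[N:6]=[N:1][CH:7]=[C:2]1Cl`. There C4-C2 forms and N1-C7 forms, and the product `CC(=O)[C@:4]1(C)[N:6]=[N:1][CH:7]=[C:2]1Cl` has the chlorine-bearing carbon bonded to C4, the atom with the methyl and acetyl groups. Both products hold a ring of five atoms. On each path the C4-N6 bond drops to a single bond, and the triple bond between C2 and C7 becomes a double bond of the ring.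

From these structures the forecaster reasoned that C4 would be the nucleophilic end of the chain and N1 the electrophilic end. The forecaster thought that the chlorine would push the larger coefficient of the empty frontier orbital onto C7. It reasoned that C7 would also be the carbon easiest to approach. The forecaster expected that C4 would pair with C7 and N1 with C2. The rival orientation would bring the chlorine into contact with the methyl and acetyl groups, and it would also pair C4 with the carbon of the smaller coefficient. The forecaster expected that the substituted carbon at nitrogen path would have the lower barrier.

Energies are given in electronic energy at ωB97M-V/def2-TZVP//B3LYP-D3(BJ)/def2-SVP in the gas phase, unless something else is named, and a barrier is counted from the separated molecules. The blind forecast that the substituted carbon at nitrogen path would have the lower barrier does not hold: the barrier in electronic energy above the separated molecules at ωB97M-V/def2-TZVP//B3LYP-D3(BJ)/def2-SVP in the gas phase on the substituted carbon at nitrogen path, 16.3 kcal/mol, and that on the substituted carbon at carbon path, 16.6 kcal/mol, are about the same. On the separation of the two saddle points, the barrier in electronic energy above the separated molecules at ωB97M-V/def2-TZVP//B3LYP-D3(BJ)/def2-SVP in the gas phase of the substituted carbon at carbon path and that of the substituted carbon at nitrogen path lie 0.3 kcal/mol apart, which counts as about the same. The substituted carbon at nitrogen path and the substituted carbon at carbon path lie too close to name a winner.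

What do the two transition states look like? The terms need fixing here: by bond order is meant the Wiberg bond order in the IAO basis, by charge the IAO charge, at B3LYP-D3(BJ)/def2-SVP. The two paths are about the same in the mean share of their change in bond order that the two forming bonds have made, the charge on C4, the charge on N1 and the synchronicity, all at the transition state. As for the position along the reaction coordinate, the transition state is early in both paths.

The two saddle points differ in which alkyne carbon meets which end of the chain. On the substituted carbon at nitrogen path C7 meets C4 and C2 meets N1, and on the substituted carbon at carbon path these roles are exchanged. The alkyne carbons carry a charge of -0.25 e on C7 at the transition state of the substituted carbon at nitrogen path and a charge of -0.14 e on C2. With the roles exchanged, the calculation locates a charge of -0.25 e on C7 at the transition state of the substituted carbon at carbon path and a charge of -0.14 e on C2.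

The two ring products are isomers, with the chlorine on different ring carbons. For the overall step, the reaction energy in electronic energy between the separate, relaxed molecules of the two sides at ωB97M-V/def2-TZVP//B3LYP-D3(BJ)/def2-SVP in the gas phase on the substituted carbon at nitrogen path, -54.8 kcal/mol, and that on the substituted carbon at carbon path, -54.5 kcal/mol, are about the same. For the optimised structures themselves, the barrier in electronic energy above the separated molecules at B3LYP-D3(BJ)/def2-SVP in the gas phase on the substituted carbon at nitrogen path, 13.4 kcal/mol, and that on the substituted carbon at carbon path, 12.8 kcal/mol, are about the same.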